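The fluoroketene `O=[C:9]=[CH:2]F` carries one fluorine and one hydrogen on C2. C2 is doubly bonded to C9, and C9 is doubly bonded to its oxygen. Its partner `COC(C[CH:3]=[O:8])OC` is an aldehyde: C3 bears one hydrogen, is doubly bonded to O8 and is attached to a methylene group. That methylene group leads on to a carbon with one hydrogen and two methoxy groups, so the methoxy groups stand close to C3 but on none of the reacting atoms. C2 is the one reacting atom with a halogen on it. Two bonds form in this step, C2-C3 and C9-O8. C2-C9 drops to a single bond, and C3-O8 drops to a single bond. The product `COC(C[C@H:3]1[C@@H:2](F)[C:9](=O)[O:8]1)OC` contains a ring of four atoms: C3 is joined to C2, C2 to C9, C9 to O8 and O8 back to C3. The fluorine stays on C2, the oxygen outside the ring stays doubly bonded to C9, and the chain with the two methoxy groups stays on C3.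

The saddle point of this step and the minima on both sides were optimised at B3LYP-D3(BJ)/def2-SVP in the gas phase. Every other level taken up here is a single point on those geometries. How high is the barrier of this step? How far does that number differ from level to level, and in which direction? Barriers are counted from the separated molecules; unless something else is named they are given in electronic energy, in the gas phase, at B3LYP-D3(BJ)/def2-SVP.

Take first the change of basis set alone: going from B3LYP-D3(BJ)/def2-SVP to B3LYP-D3(BJ)/6-31G(d)//B3LYP-D3(BJ)/def2-SVP, in electronic energy in the gas phase, lowers the barrier, counted from the separated molecules, by 1.1 kcal/mol. Next comes another density functional with that same basis set: going from B3LYP-D3(BJ)/def2-SVP to M06-2X/6-31G(d)//B3LYP-D3(BJ)/def2-SVP, in electronic energy in the gas phase, raises the barrier, counted from the separated molecules, by 2.3 kcal/mol. The last single point keeps this second density functional and exchanges the basis set: going from B3LYP-D3(BJ)/def2-SVP to M06-2X/6-311+G(d,p)//B3LYP-D3(BJ)/def2-SVP, in electronic energy in the gas phase, raises the barrier, counted from the separated molecules, by 5.6 kcal/mol.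

The barriers themselves stand in the same sequence. The calculation starts from a barrier of 12.4 kcal/mol in electronic energy above the separated molecules at B3LYP-D3(BJ)/def2-SVP in the gas phase. The first single point on the same set of geometries has a barrier of 11.2 kcal/mol in electronic energy above the separated molecules at B3LYP-D3(BJ)/6-31G(d)//B3LYP-D3(BJ)/def2-SVP in the gas phase. The second one has a barrier of 14.6 kcal/mol in electronic energy above the separated molecules at M06-2X/6-31G(d)//B3LYP-D3(BJ)/def2-SVP in the gas phase. The third one has a barrier of 18.0 kcal/mol in electronic energy above the separated molecules at M06-2X/6-311+G(d,p)//B3LYP-D3(BJ)/def2-SVP in the gas phase.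

What remains open is the energy between the two sides of the step. The computed starting point here is a -46.5 kcal/mol reaction energy in electronic energy between the separate, relaxed molecules of the two sides at B3LYP-D3(BJ)/def2-SVP in the gas phase. The first single point has a -47.8 kcal/mol reaction energy in electronic energy between the separate, relaxed molecules of the two sides at B3LYP-D3(BJ)/6-31G(d)//B3LYP-D3(BJ)/def2-SVP in the gas phase. The second one has a -51.7 kcal/mol reaction energy in electronic energy between the separate, relaxed molecules of the two sides at M06-2X/6-31G(d)//B3LYP-D3(BJ)/def2-SVP in the gas phase. The third one has a -45.5 kcal/mol reaction energy in electronic energy between the separate, relaxed molecules of the two sides at M06-2X/6-311+G(d,p)//B3LYP-D3(BJ)/def2-SVP in the gas phase.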